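`Cl[C:7]#[N+:6][N-:4]c1ccccc1.C[C:8]#[CH:2]>>C[c:8]1[c:7](Cl)[n:6][n:4](-c2ccccc2)[cH:2]1`

`Cl[C:7]#[N+:6][N-:4]c1ccccc1.CC[C:8]#[CH:2]>>CC[c:8]1[c:7](Cl)[n:6][n:4](-c2ccccc2)[cH:2]1`

One class holds both reactions shown: taken from left to right as drawn, either one is a 1,3-dipolar cycloaddition of a nitrile imine to an alkyne.

Both members start from one nitrile imine, `Cl[C:7]#[N+:6][N-:4]c1ccccc1`: chlorine on C7, a triple bond from C7 to N6, a positive formal charge on N6, a negative one on N4, and a phenyl group on N4. Both also end in a ring of five atoms, running C8, C7, N6, N4, C2, and this ring carries no formal charge. The partner on the left-hand side is a terminal alkyne with a triple bond between C8 and C2 and a hydrogen on C2: `[CH:2]#[C:8]C` in the methyl member, `[CH:2]#[C:8]CC` in the ethyl member. The right-hand sides are `C[c:8]1[cH:2][n:4](-c2ccccc2)[n:6][c:7]1Cl` and `CC[c:8]1[cH:2][n:4](-c2ccccc2)[n:6][c:7]1Cl`, respectively. Two bonds on the right-hand side are absent from the left-hand side, C7-C8 and N4-C2; each joins an atom of the nitrile imine to an atom of the alkyne. Gone are the triple bonds C7-N6 and C8-C2; each atom pair remains joined as a bond of the ring. One group is changed between the members: a methyl group in the methyl member, an ethyl group in the ethyl member. It stands directly on C8, an atom whose bonds change: on an alkyne carbon on the left-hand side, on a ring carbon next to C7 and C2 on the right-hand side.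

Lower means more negative or less positive, and a lower member is named only where the two differ by more than 1.0 kcal/mol; the structures of reactants and products were optimised once, at B3LYP-D3(BJ)/def2-SVP, and their harmonic frequencies come from that level too; only the kind of energy changes; level and medium stay B3LYP-D3(BJ)/def2-SVP and the gas phase; one definition serves both members: right-hand side less left-hand side, taken between the separate, relaxed molecules of the two sides; a molecule's zero-point-corrected energy takes in, beside the electronic energy, the energy that its harmonic vibrations keep at absolute zero. In electronic energy, -112.3 kcal/mol is computed as the reaction energy of the methyl member, -113.3 kcal/mol as that of the ethyl member; the two differ by 1.0 kcal/mol: too close to call. In the zero-point-corrected energy the methyl member shows a reaction energy of -106.7 kcal/mol, the ethyl member one of -107.8 kcal/mol: the ethyl member is lower in reaction energy by 1.1 kcal/mol. Subtracting the methyl member's reaction energy from the ethyl member's gives the energy of a formal exchange: the ethyl member's reaction forwards, the methyl member's backwards. The step from electronic energy to the zero-point-corrected energy changes the reaction energy of the methyl member by +5.6 kcal/mol and that of the ethyl member by +5.5 kcal/mol; that takes the difference from -1.0 kcal/mol to -1.1 kcal/mol: a change of 0.1 kcal/mol. For this class the count runs over 190 pairs, which draw on 199 reactions: a pair's difference changes by a median of 0.1 kcal/mol, against 5.9 kcal/mol for a reaction energy alone, both as sizes; in eight pairs out of ten the change is 0.4 kcal/mol or less; for the 136 pairs that can be ranked in electronic energy, the ranking in the zero-point-corrected energy is the same in 135, reversed in none and too close to call in 1; this pair was itself counted for the class. For a pair of the class that was not counted, carry the difference in electronic energy over unchanged; eight times out of ten the difference in the zero-point-corrected energy lies within 0.4 kcal/mol of that; the ranking is kept in 135 of 136 ranked pairs; one reaction energy alone shifts by 5.9 kcal/mol in the median, at least double the 0.1 kcal/mol of a difference; what is measured is the change of the kind of energy, not the error of the harmonic treatment. This pair's own difference changes by 0.1 kcal/mol between the two settings, within the rule's 0.4 kcal/mol; the call is too close in electronic energy; in the zero-point-corrected energy the lower reaction energy belongs to the ethyl member.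

How often such an estimate holds was counted on some computed cases of the class; for further cases it may hold less often.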